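`O=c1o[cH:9][cH:8][cH:6][cH:3]1.N#Cc1cccc([CH:4]=[CH2:5])c1>>N#Cc1cccc([C@H:4]2[C@H:9]3OC(=O)[C@H:3]([CH:6]=[CH:8]3)[CH2:5]2)c1`

`O=c1o[cH:9][cH:8][cH:6][cH:3]1.C1CC1[CH:4]=[CH2:5]>>O=C1O[C@H:9]2[CH:8]=[CH:6][C@@H:3]1[CH2:5][C@H:4]2C1CC1`

One class holds both reactions shown: taken from left to right as drawn, either one is a Diels-Alder reaction of a 2-pyrone with an alkene.

One change separates the two: the group on C4 is a 3-cyanophenyl ring in the 3-cyanophenyl member and a cyclopropyl ring in the cyclopropyl member. Left-hand side of each: two separate molecules. One is the pyrone, the same in both, a ring with a ring oxygen and a carbonyl carbon. The other is an alkene with its double bond between C4 and C5. In the pyrone, C9 is bonded to the ring oxygen and C3 to the carbonyl carbon, with C8 and C6 between them. C5 is the methylene end of the alkene.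

Right-hand side of each: one bicyclic lactone. Two bonds form, C3-C5 and C9-C4. They close a new carbon ring through C3, C5, C4, C9, C8 and C6, and the ester link now bridges that ring from C9 to C3. As drawn, no connection between atoms is gone. C5-C4 drops to a single bond. C3-C6 drops to a single bond. C8-C9 drops to a single bond. C6-C8 rises to a double bond.

The changed group sits directly on C4, an atom whose bonds change: on an alkene carbon at left, on a ring carbon joined to C9 and C5 at right. In the 3-cyanophenyl member, C4 carries a carbon of the benzene ring, and the cyano group stands further off, meta on that ring. In the cyclopropyl member, C4 carries a carbon of the three-membered ring.

Reaction energies are ranked with their signs, the more negative being the lower, and not ranked at 1.0 kcal/mol or less apart; for both members the reaction energy is taken between the separate, relaxed molecules of the two sides, right-hand side less left-hand side; reactants and products keep the structures optimised at B3LYP-D3(BJ)/def2-SVP, where their harmonic frequencies are computed as well; the four reaction energies are computed at B3LYP-D3(BJ)/def2-SVP for the gas phase; in the zero-point-corrected energy each molecule's electronic energy is raised by the zero-point energy of its harmonic vibrations.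

The reaction energies in electronic energy are -23.4 kcal/mol (the 3-cyanophenyl member) and -25.5 kcal/mol (the cyclopropyl member); the difference comes to 2.1 kcal/mol, and the lower value belongs to the cyclopropyl member.

In the zero-point-corrected energy the reaction energy of the 3-cyanophenyl member is -18.8 kcal/mol and that of the cyclopropyl member -20.7 kcal/mol; the difference comes to 1.9 kcal/mol, and the lower value belongs to the cyclopropyl member.

Subtracting the 3-cyanophenyl member's reaction energy from the cyclopropyl member's gives the energy of a formal exchange: the cyclopropyl member's reaction forwards, the 3-cyanophenyl member's backwards.

From electronic energy to the zero-point-corrected energy, +4.6 kcal/mol is the shift of the 3-cyanophenyl member's reaction energy and +4.8 kcal/mol that of the cyclopropyl member's; with its sign, the difference is -2.1 kcal/mol before and -1.9 kcal/mol after the change, 0.2 kcal/mol apart.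

The count for this class covers 178 pairs built from 125 reactions: a reaction energy shifts by 4.7 kcal/mol in the median, a difference by 0.1 kcal/mol (sizes only); eight in ten differences change by 0.3 kcal/mol at most; of 124 pairs with a lower member in electronic energy, that member is still the lower in the zero-point-corrected energy in 115, the other one in none, and the call is too close in 9; that count includes this pair.

On a further pair from this class, estimate the difference in the zero-point-corrected energy by the one in electronic energy; eight times out of ten the two lie within 0.3 kcal/mol; the ranking is kept in 115 of 124 ranked pairs; one reaction energy alone shifts by 4.7 kcal/mol in the median, at least double the 0.1 kcal/mol of a difference; whether the harmonic treatment is right in itself, these counts do not say.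

This pair's own difference changes by 0.2 kcal/mol between the two settings, within the rule's 0.3 kcal/mol; in electronic energy as in the zero-point-corrected energy, the lower reaction energy belongs to the cyclopropyl member.

How often such an estimate holds was counted on some computed cases of the class; for further cases it may hold less often.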